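Question: in a chain of two computed steps that begins with a hydroxy ketone bearing an amino alcohol carbon, which bonds change in each step, how far has each come at its saddle point, and how high do the saddle points stand?

Answer. The first structure is `CC(=O)C(O)C(N)O`, with labels `C[C:7](=[O:3])[CH:6](O)[CH:9](N)[OH:5]`. Read from the left, a methyl group sits on the carbonyl carbon C7, whose double-bonded oxygen is O3. C7 is bonded to C6, a carbon with one hydrogen and a hydroxyl group. C6 is bonded to C9, which carries an amino group, the hydrogen H9 and the hydroxyl oxygen O5, and O5 carries H5. In the opening step two hydrogens change their partners: in step 1 C7-H9 and O3-H5 form and C9-H9 and O5-H5 break. In the reactant both hydrogens belong to the C9 side, H9 on the carbon and H5 on its oxygen. In the product they belong to the former carbonyl group, the former H9 on C7 and the former H5 on O3. The drawn carbon-oxygen bonds change with them. C9-O5 rises to a double bond, and C7-O3 drops to a single bond. The reacting atoms C7, H9, C9, O5, H5 and O3 form a ring of six atoms at the saddle point. C6, bonded to both C7 and C9, is no member of it.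

How far has each of the four bonds come in that picture? For what follows, the bond orders are of Wiberg's kind, in the IAO basis and the charges are IAO charges, at B3LYP-D3(BJ)/def2-SVP on the data set's geometries. The hydrogen between the two carbons comes with C7-H9 measuring 1.48 Å at the saddle point of step 1 and C9-H9 measuring 1.60 Å. Its two bonds have a bond order of 0.44 for C7-H9 and a bond order of 0.35 for C9-H9. The hydrogen between the two oxygens comes with O3-H5 measuring 1.59 Å and O5-H5 measuring 1.03 Å. There the calculation finds a bond order of 0.19 for O3-H5 and a bond order of 0.66 for O5-H5. The two carbon-oxygen bonds of the ring show a bond order of 1.19 for C9-O5 and a bond order of 1.43 for C7-O3. What charge does each hydrogen carry there? The analysis puts -0.07 e on H9 and 0.35 e on H5.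

The product of this step is `CC(O)C(O)C(N)=O`, with labels `C[CH:7]([OH:3])[CH:6](O)[C:9](N)=[O:5]`. Read off the drawing, C7 is now a carbon with a methyl group, the former H9, the hydroxyl group made of O3 and the former H5, and C6. C9 has become the carbon of a primary amide, with the amino group, the double-bonded O5 and C6 as its neighbours. The carbon chain from the methyl group to C9 is unchanged, and no ring is drawn on either side.

Our convention, and no finding, settles which of several like atoms carries a label into the next step; apart from that an atom keeps its label through the whole chain.

The second step divides this molecule in two: in step 2 C9-O3 forms and C6-C9 and C7-O3 break. In its reactant C9 is bonded to C6 and O3 to C7. In its products O3 sits on C9, and C6 and C7 are left with a free valence each, which the drawing fills: C6-C7 rises to a double bond. The reacting atoms C9, O3, C7 and C6 form a ring of four atoms at the saddle point. How far has each of the three bonds come there? The saddle point of this step has lengths of 1.59 Å for C9-O3 and 1.75 Å for C6-C9 and 2.05 Å for C7-O3 at the saddle point of step 2. For the bond that forms the calculation gives a bond order of 0.67 for C9-O3, for the two that break a bond order of 0.62 for C6-C9 and a bond order of 0.31 for C7-O3. The fourth edge of the ring has a bond order of 1.20 for C6-C7. Around the ring the charges are 0.51 e on C9, -0.55 e on O3 and 0.11 e on C7.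

The last side holds two molecules. `C/C=C/O`, with labels `C/[CH:7]=[CH:6]/O`, is an enol, with the methyl group and the former H9 on C7, the hydroxyl group on C6, and the two substituents on opposite sides of the double bond as drawn. `NC(=O)O`, with labels `N[C:9]([OH:3])=[O:5]`, is carbamic acid, in which C9 carries the amino group, the double-bonded O5 and the hydroxyl oxygen O3 with the former H5.

From the first structure to the last, by the labels: C7-H9, O3-H5 and C9-O3 are there at the end and were not at the start; C9-H9, O5-H5, C6-C9 and C7-O3 were there at the start and are not at the end.

How high do these pictures stand?

The energies are electronic energies, without zero-point or thermal corrections; the level is B3LYP-D3/TZVP, the medium the gas phase; a barrier counts from the side before its step, each molecule optimised on its own. From the RGD1 data set come the energies, at B3LYP-D3/TZVP; from us the bond orders and charges, at B3LYP-D3(BJ)/def2-SVP on its geometries; the set tied each saddle point to its reaction by a trained classifier and reports no path followed from any of them at a DFT level.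

The data set computed each step by itself, as a separate entry. Laying them end to end is our doing: one entry's product is the next entry's reactant, and its energies in the two entries agree within 0.05 kcal/mol. Nothing in the numbers says that a molecule would take this road. Step by step, in kcal/mol from the starting molecule, a minus sign for below: barrier 51.7, saddle point 51.7, product -15.1; barrier 66.9, saddle point 51.8, products 3.7.

Two saddle points flank the middle side: from the product of step 1 it is 66.8 kcal/mol back over step 1's saddle point and 66.9 kcal/mol on over step 2's: the way back is the lower one. For the last side: the end of this chain lies 3.7 kcal/mol above the starting molecule. For the second saddle point: the saddle point of step 2 lies 51.8 kcal/mol above the starting molecule: the product of step 1 lies 15.1 kcal/mol below the starting molecule, and step 2's barrier of 66.9 kcal/mol comes on top of that. Over all points: the saddle point of step 2, 51.8 kcal/mol above the starting molecule, is the highest point of this chain. On the barriers: step 2 has the largest barrier, 66.9 kcal/mol, which is also the largest rise to any later saddle point: judged by electronic energy, it is the slowest step of this chain.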